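The reactant `C[C:5]1=[C:3](C)[C:8](=O)[C@@H:2](C)N1` is a ring of five atoms. C2 carries a methyl group and a hydrogen and sits between the ring nitrogen and the carbonyl carbon C8. C3 and C5 are joined by a double bond, and each bears a methyl group. C5 is also bonded to the nitrogen, and C3 to C8.

What has to change to reach `C[C:3](=[C:8]=O)[C@@:5]1(C)N[C@@H:2]1C`? C2-C8 breaks and C2-C5 forms. C2, C5 and the nitrogen then make a ring of three atoms. C5-C3 drops to a single bond and C8-C3 rises to a double bond, so C8 ends as the middle carbon of a ketene that hangs on C5 through C3. At the transition state the reacting atoms C2, C8, C3 and C5 form a ring of four atoms.

How high would one place the barrier from the structures alone? The forecaster reasoned that the product side costs energy in every respect. It reasoned that a small ring is made, that a ketene takes the place of a conjugated carbonyl group, and that the nitrogen gives up its conjugation with that carbonyl group. The forecaster thought that the nitrogen lone pair and the methyl groups could help as C2 slides over, but it expected no way around breaking a strong bond. A demanding climb was expected.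

Where would the saddle point lie, and how would the bonds move? The forecaster reasoned that a change so costly in energy should have a late transition state. It expected C2-C8 to stretch before C2 could come within reach of C5, with the closure finishing beyond the saddle. The forecaster concluded that the motion would run in two stages through one transition state.

Now the calculation. For all that comes next, the level is B3LYP-D3(BJ)/def2-SVP in the gas phase and the energies are given in electronic energy, unless something else is named; a barrier is counted from the minimum at the reactant end of the path. As for the bonds, by bond order is meant the Wiberg bond order in the IAO basis, by charge the IAO charge.

What does the molecule look like at the top of the path? The two bonds at C2 are the ones to watch there: 58% into the stretch of the path in which the bonds change, the electronic energy at B3LYP-D3(BJ)/def2-SVP in the gas phase stands at 90.0 kcal/mol above the minimum at the reactant end of the path; C2-C5 is 1.90 Å long (bond order 0.50), C2-C8 is 2.21 Å long (0.28). The transition state comes at 58% of the stretch of the path in which the bonds change. On the position of the saddle point, the blind forecast that the transition state would be late holds: judged by how far the bond changes have come, the transition state is late.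

How high is that top? The path has a barrier of 90.0 kcal/mol in electronic energy above the minimum at the reactant end of the path at B3LYP-D3(BJ)/def2-SVP in the gas phase. On the same geometries the second method yields a barrier of 89.5 kcal/mol in electronic energy above the minimum at the reactant end of the path at ωB97M-V/def2-TZVP//B3LYP-D3(BJ)/def2-SVP in the gas phase. The blind forecast of 58.0 kcal/mol for the barrier in electronic energy above the minimum at the reactant end of the path at B3LYP-D3(BJ)/def2-SVP in the gas phase was 32.0 kcal/mol too low.

Do the two bonds at C2 change one by one? For the bond that is given up, C2-C8 reaches half of its change at 45% of the stretch of the path in which the bonds change. For the new bond, C2-C5 reaches half of its change at 57% of that stretch. Concerning the sequence, the blind forecast that C2-C8 would change before C2-C5 along the path has the numbers leaning its way: they put C2-C8 ahead, though not by enough on every measure for a firm call. As to the shape of the path, the forecast that the path would run in two stages does not hold: the path runs in one stage.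

What remains to look at is the product end, where the three-membered ring is closing and the ketene carbon has moved off from C2: 96% into the stretch of the path in which the bonds change, the electronic energy at B3LYP-D3(BJ)/def2-SVP in the gas phase stands at 71.0 kcal/mol above the minimum at the reactant end of the path; C2-C5 is 1.60 Å long (bond order 0.88), C2-C8 is 2.41 Å long (0.04).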